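Let us start with what stands on the board. The reactant is `C=[CH:8][CH:1]([OH:6])[NH:2][C:7](O)=[O:10]`. C1 carries four things: the vinyl group through C8, the hydroxyl group made of O6 and H6, a hydrogen, and the nitrogen N2. On the other side of N2 sits C7, which bears a hydroxyl group of its own and the carbonyl oxygen O10. The product is `C=[CH:8][C:7](O)([OH:10])[NH:2][CH:1]=[O:6]`. There C8 is attached to C7, and the former H6 sits on O10.

We can write the ledger straight from the two drawings. C1-C8 breaks and C7-C8 forms, so the vinyl group walks across from one neighbour of the nitrogen to the other. O6-H6 breaks and O10-H6 forms, so the proton makes the same trip between the oxygens. C1-O6 rises to a double bond, and C7-O10 drops to a single bond. The reacting atoms C8, C1, O6, H6, O10 and C7 close a ring of six atoms at the transition state.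

What would one expect from the drawings alone? The forecaster reasoned that O10 should take up the proton readily, and that a protonated O10 would make C7 a better target for the departing vinyl carbon. On the sequence it therefore expected O6-H6 to change before C1-C8. The forecaster thought the ring would let everything pass over a single saddle, and it expected one stage with nothing hidden on the way. The forecaster judged the proton shift to be cheap and the heavy-atom part to be costly, so it expected a central transition state. For the height, the forecaster argued that cutting a carbon-carbon bond and pushing a vinyl group through that ring should be expensive.

Now we walk the path. Two conventions before any number goes up. On energies, barriers are counted from the minimum at the reactant end of the path; unless something else is named they are given in electronic energy, in the gas phase, at B3LYP-D3(BJ)/def2-SVP. And for the bonds, by bond order is meant the Wiberg bond order in the IAO basis.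

We begin at the reactant end of the stretch and look at where the proton and the vinyl carbon stand: at 2% of the stretch of the path in which the bonds change the electronic energy at B3LYP-D3(BJ)/def2-SVP in the gas phase is 30.7 kcal/mol above the minimum at the reactant end of the path, with C7-C8 at 2.33 Å (bond order 0.04), O10-H6 at 1.68 Å (0.10), C1-C8 at 1.58 Å (0.95), O6-H6 at 0.98 Å (0.76).

Next we go to the top. The things to read there are the two distances from H6 to its oxygens and the two distances from C8 to its carbons. On location, the transition state comes at 51% of the stretch of the path in which the bonds change. For the molecule at that place, at 51% of the stretch of the path in which the bonds change the electronic energy at B3LYP-D3(BJ)/def2-SVP in the gas phase is 79.8 kcal/mol above the minimum at the reactant end of the path, with C7-C8 at 1.97 Å (bond order 0.43), O10-H6 at 1.06 Å (0.61), C1-C8 at 1.84 Å (0.55), O6-H6 at 1.48 Å (0.24).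

How do the proton pair and the carbon pair compare at that point? O6-H6 is further along than C1-C8 at the transition state, and O6-H6 and O10-H6 are about equally far along at the transition state.

Then the same question along the whole path. For the two bonds to H6, along the path O10-H6 and O6-H6 change together. Concerning the sequence of proton and carbon, the blind forecast that O6-H6 would change before C1-C8 along the path holds: along the path O6-H6 changes before C1-C8.

Does the path pause anywhere between these events? The forecast that the path would run in one stage holds: along the path the bonds change in one stage.

As to where the saddle sits, the forecast that the transition state would be central does not hold: judged by how far the bond changes have come, the transition state is late.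

That leaves the height. The top of the path corresponds to a barrier of 79.8 kcal/mol in electronic energy above the minimum at the reactant end of the path at B3LYP-D3(BJ)/def2-SVP in the gas phase. A single-point check on the same geometries yields a barrier of 82.9 kcal/mol in electronic energy above the minimum at the reactant end of the path at ωB97M-V/def2-TZVP//B3LYP-D3(BJ)/def2-SVP in the gas phase. On the height itself, the blind forecast of 48.0 kcal/mol for the barrier in electronic energy above the minimum at the reactant end of the path at B3LYP-D3(BJ)/def2-SVP in the gas phase lies 31.8 kcal/mol under the calculated value.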